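Student: If I quote a barrier for this hydrogen shift, how much does the number depend on the level named beside it?

Tutor: Start with the molecule as drawn, `C[C@H]1C[N:7]=[CH:2]O1`. It is a ring of five atoms. C2 carries H2, is double-bonded to N7, and is singly bonded to the ring oxygen. On the other side of N7 sits a methylene group, and next to that the stereocentre, which bears a methyl group and is bonded to the oxygen. In the product, `C[C@H]1C[NH:7][C-:2]=[O+]1`, H2 has moved to the neighbouring atom: C2-H2 breaks and N7-H2 forms. The drawn product leaves C2 with a formal negative charge and no hydrogen, puts a formal positive charge on the oxygen, and draws the double bond between C2 and that oxygen, while C2-N7 drops to a single bond. At the saddle point the reacting atoms C2, H2 and N7 form a ring of three atoms.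

The saddle point and the minima on both sides of it were optimised at B3LYP-D3(BJ)/def2-SVP; each other level is a single point on those geometries. A convention comes next: unless something else is named, an energy here is an electronic energy at B3LYP-D3(BJ)/def2-SVP in the gas phase, and a barrier is counted from the minimum at the reactant end of the path.

Two questions are open. What does the dispersion term do to the barrier? What does the change to another level with another basis set do to it?

On the dispersion question, the calculation gives a direct statement: at B3LYP-D3(BJ)/def2-SVP, in electronic energy, the D3(BJ) dispersion term moves the barrier, counted from the minimum at the reactant end of the path, by 0.1 kcal/mol, which counts as about the same. For the other change, the calculation finds that in electronic energy in the gas phase, the change from B3LYP-D3(BJ)/def2-SVP to M06-2X/def2-TZVP//B3LYP-D3(BJ)/def2-SVP moves the barrier, counted from the minimum at the reactant end of the path, by 0.0 kcal/mol, which counts as about the same.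

Now to the heights themselves, which are what you will quote. The calculation gives these values: on the geometries optimised at B3LYP-D3(BJ)/def2-SVP, the saddle point's and those of the minima on both sides, the barrier in electronic energy above the minimum at the reactant end of the path in the gas phase comes to 71.2 kcal/mol at B3LYP-D3(BJ)/def2-SVP, 71.0 kcal/mol at B3LYP/def2-SVP and 71.2 kcal/mol at M06-2X/def2-TZVP.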